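Each of the benzene rings in this molecule joins the central cyclohexane ring through a chain, and no ring is fused to another. Here is the drawing: `C(NCC([NH:4][C@@H:7]1[C@H:5]([CH2:1]S(=O)(=O)c2ccccc2)[CH2:9][C@@H:8]([CH2:2][CH2:6]1)[NH2:3])=O)(=O)c1cccc(C(F)(F)F)c1`. C5 holds a methylene, C1, which leads to a sulfone and a phenyl ring. C7 holds the amide nitrogen N4, and that chain runs through a second amide to a benzene ring carrying a trifluoromethyl group. C8 holds a free amine, N3. C5 and C7 are bonded, which puts the sulfone arm and the amide arm on neighbouring ring atoms, while C9 stands between C5 and C8. The moving part is the ring itself, C8-C2-C6-C7-C5-C9. No bond forms or breaks: this is a cyclohexane ring moving out of its chair. The chair is the one in which N3 on C8 is axial, N4 on C7 is equatorial and C1 on C5 is axial. The ring starts as a chair and ends as a twist-boat. Whether this chair is the lower of the two was not computed. A neural network potential named OrbMol v2 gave both energies and geometries.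

The forecaster began from the bare cyclohexane ring and its climb to a half-chair-like barrier, then adjusted for the substituents. It noted that C5 and C8 were both bonded to C9, which placed the axial amine and the axial sulfonylmethyl arm on one face and crowded the chair. It allowed that the amine might lie near a sulfonyl oxygen and win back part of that cost in the gas phase. Leaving the chair, it reasoned, would splay those groups apart, and the twist-boat would shed much of the repulsion, pulling both the barrier and the end below the parent ring. Against that it set an eclipsing cost along C5-C7, where the amide and the arm were vicinal, and the stretching of any contact between amine and sulfone. It settled on a barrier just under the parent value and a twist-boat well under the parent's, with the side chains relaxing and nothing rearranging drastically.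

Now for the calculation on that same ring. The measure is gas-phase electronic energy, from the starting minimum, unless noted. The climb out of the chair reaches a saddle point 7.8 kcal/mol above the start in electronic energy. The barrier rests on one starting conformer. On the barrier in electronic energy the forecaster said 9.5 kcal/mol, which is 1.7 kcal/mol too high. Counted from the start, the final form is 2.9 kcal/mol higher in electronic energy. The guess of 3.5 kcal/mol for the end minus the start in electronic energy ended up 0.6 kcal/mol too high. The potential imitates ωB97M-V/def2-TZVPD. The path also carries a return barrier of 4.9 kcal/mol in electronic energy. With thermal terms included, the calculation gives 8.0 kcal/mol as the free energy of activation at 298 K (low modes after Grimme), and the free energy of the step at 298 K comes to 2.6 kcal/mol. At the transition state the ring's puckering amplitude comes to 0.59 Å; it is 0.57 Å in the chair and 0.79 Å in the twist-boat. Other ways out of this chair, and the other chair, were not computed.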